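`C=CC[N+:7](=[CH2:6])[O-:8].C1CC1[CH:3]=[CH2:1]>>C=CC[N:7]1[CH2:6][CH2:1][C@@H:3](C2CC2)[O:8]1`

`C=CC[N+:7](=[CH2:6])[O-:8].C=CC[CH:3]=[CH2:1]>>C=CC[N:7]1[CH2:6][CH2:1][C@H:3](CC=C)[O:8]1`

The two reactions shown share their class: either one, taken from left to right as drawn, is a 1,3-dipolar cycloaddition of a nitrone to an alkene.

Both the cyclopropyl member and the allyl member start from the same nitrone, in which N7 carries the formal positive charge, O8 the formal negative charge, and C6 is a methylene end doubly bonded to N7. Its partner on the left-hand side is in each case a terminal alkene with the double bond C1-C3, C1 being the methylene end and C3 the carbon bearing one substituent. The right-hand side is a single molecule holding a saturated five-membered ring, in the sequence N7, C6, C1, C3, O8 and back to N7, with both formal charges gone. Two bonds are new there: C6-C1 forms, and O8-C3 forms. C6-N7 drops to a single bond, and C1-C3 drops to a single bond. The one group that is changed is the substituent on C3: a cyclopropyl ring in the cyclopropyl member, an allyl chain in the allyl member. It sits directly on an atom whose bonds change, on an alkene carbon on the left-hand side and on the ring carbon bonded to O8 on the right-hand side.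

The four numbers rest on the structures optimised at B3LYP-D3(BJ)/def2-SVP, on which the harmonic frequencies are computed at the same level; both reaction energies are defined alike: the difference between the separate, relaxed molecules of the two sides, with the left-hand side subtracted; what is compared throughout is the reaction energy at B3LYP-D3(BJ)/def2-SVP in the gas phase; lower means more negative or less positive, and a lower member is named only where the two differ by more than 1.0 kcal/mol; in the free energies the temperature is 298.15 K and each molecule is an ideal gas at 1 atm; two molecules end as one in both reactions: translation and rotation are given up for vibration, a loss of entropy that the free energy counts and the electronic energy does not.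

Taken in electronic energy, the reaction energy is -31.9 kcal/mol in the cyclopropyl member's case and -34.3 kcal/mol in the allyl member's; the allyl member's reaction energy is the lower of the two, by 2.4 kcal/mol.

In free energy the reaction energy of the cyclopropyl member is -14.5 kcal/mol and that of the allyl member -16.2 kcal/mol; the difference comes to 1.7 kcal/mol, and the lower value belongs to the allyl member.

The difference, the allyl member's reaction energy less the cyclopropyl member's, is what a formal exchange would cost or give: the allyl member's reaction forwards together with the cyclopropyl member's backwards.

The step from electronic energy to free energy changes the reaction energy of the cyclopropyl member by +17.4 kcal/mol and that of the allyl member by +18.1 kcal/mol: the difference goes from -2.4 kcal/mol to -1.7 kcal/mol, a change of 0.7 kcal/mol.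

From 353 reactions of this class 286 pairs were formed and counted: a pair's difference changes by a median of 0.5 kcal/mol, against 17.5 kcal/mol for a reaction energy alone, both as sizes; in eight pairs out of ten the change is 1.0 kcal/mol or less; of 195 pairs with a lower member in electronic energy, that member is still the lower in free energy in 174, the other one in none, and the call is too close in 21; this pair was itself counted.

Given a further pair from this class, take the difference as it stands in electronic energy and use that value in free energy: eight pairs out of ten stay within 1.0 kcal/mol; the lower member stays the lower in 174 of 195 pairs that can be ranked; single reaction energies are shifted at least twice as much, 17.5 kcal/mol against 0.5 kcal/mol in the median; the counts compare one setting with the other and give no verdict on the harmonic treatment.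

For this pair the rule is off by 0.7 kcal/mol, a miss within the 1.0 kcal/mol that covers eight pairs in ten; and the allyl member keeps the lower reaction energy from electronic energy to free energy.

How often such an estimate holds was counted on some computed cases of the class; for further cases it may hold less often.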